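`CC(C)(C)O[C:5]([C:8](=[OH+])[CH:4]=[CH2:3])=[CH2:6]`

The bonds to settle are C3-C6, C3-C4 and C5-C6, and the reaction that holds them is `CC(C)(C)O[C:5]([C:8](=[OH+])[CH:4]=[CH2:3])=[CH2:6]>>CC(C)(C)O[C:5]1=[C:8](O)[CH+:4][CH2:3][CH2:6]1`.

As drawn, from left to right, this step is a Nazarov cyclisation.

What is the reactant? It is a cation with an open chain of five carbons, running C3, C4, C8, C5, C6. C3 and C6 are the two methylene ends of that chain. C3 is double-bonded to C4, and C6 is double-bonded to C5. C8, between C4 and C5, is the carbon of a protonated carbonyl group. The formal positive charge stands on the oxygen of that group, and this oxygen carries one hydrogen.

What sits on the atoms that react? C3 and C6 carry two hydrogens each and no other group. C4 carries one hydrogen. C5 carries no hydrogen: it bears a tert-butoxy group, bonded through its oxygen. That group is the one substituent on the chain besides the oxygen on C8, and it stands unchanged on both sides of the reaction.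

Which bond is new? The two ends of the chain meet: C3-C6 forms. Every pair of atoms bonded in the reactant is still bonded in the product, so no bond breaks outright.

What becomes of the two double bonds at the chain ends? C3-C4 drops to a single bond. C5-C6 drops to a single bond. The product has one carbon-carbon double bond as drawn, inside the ring, between the two carbons that bear oxygen.

What is the product, then? It is again a cation, now with a five-membered ring of carbons. Going round the ring, the atoms are C3, C4, C8, C5 and C6, and the new bond closes the circuit from C6 back to C3. C3 and C6 are neighbouring methylene groups of the ring. C4 keeps its one hydrogen and now bears the formal positive charge, which as drawn has passed from the oxygen to this carbon. Next to C4 stands C8, with a neutral hydroxyl group. C5 keeps the tert-butoxy group. Every hydrogen stays on the atom where it started.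

Energies are electronic, at B3LYP-D3(BJ)/def2-SVP in the gas phase, counted from the minimum at the reactant end of the path; how far a bond has come means the share made of its change in Wiberg bond order between the path's two ends. This step's barrier is 8.4 kcal/mol and its reaction energy -31.4 kcal/mol. The saddle point has C3-C6 at 2.35 Å (bond order 0.34).

There the forming bond has come 30% of its way; in its class, 34 steps computed alike, the median is 45% and eight of ten lie between 36% and 51%: this step lies under the lower end of that span. Cut in two at their median reaction energy, -2.8 kcal/mol, these steps part so: the half with the lower reaction energies has its saddle points at a median of 38%, the other half at 48%: in this class the bonds have come less far at the saddle points of the steps with the lower reaction energies; this step is of the half with the lower reaction energies. Three classes, computed alike and ordered by their median reaction energies, each with that median and, behind it, the median of how far the bonds have come at its saddle points: a 1,3-dipolar cycloaddition of a nitrile imine to an alkyne, 149 steps: -107.9 kcal/mol, 15%; a hetero-Diels-Alder reaction of a diene with a heterodienophile, 614 steps: -15.4 kcal/mol, 43%; this step's class, 34 steps: -2.8 kcal/mol, 45%.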